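How high is the barrier of the step `C[CH:1](C)/[C:3](N)=[N:7]\[OH:9]>>C[CH:1](C)[OH:9].N[C:3]#[N:7]`, and what does its transition state look like?

At first sight the forecaster pictured one concerted fragmentation in which C1 would leave C3 and attach to O9 while the oxygen-nitrogen bond broke.

The drawn structures give the frame for that thought. C1 is the central carbon of the isopropyl group and is bonded to C3. C3 also carries the amino group and a double bond to N7, and N7 carries the hydroxyl oxygen O9. C1-O9 forms, while C1-C3 and O9-N7 break. C3-N7 rises to a triple bond. The reacting atoms C1, C3, N7 and O9 form a ring of four atoms at the transition state.

The forecaster read the step as a shift of carbon to oxygen across the carbon-nitrogen double bond. It reasoned that the oxygen-nitrogen bond would act as the leaving link, so that the remaining fragment would collapse to the triple bond. The forecaster argued that the migrating carbon would have to bridge two atoms at opposite ends of the C3-N7-O9 unit. It also thought that a suprafacial path would be unfavourable for the orbitals. Both points should weigh on the barrier of a unimolecular process in the gas phase.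

The forecaster then looked for help from the groups. It reasoned that the secondary isopropyl carbon would carry partial positive character as it slid from C3 to O9. The amino group on C3 was thought to push electron density into the carbon-nitrogen system and to help N7 expel O9. The forecaster judged that these aids should lower the barrier somewhat without removing the cost of the shift.

For the geometry, the forecaster thought that the weak oxygen-nitrogen single bond would be the easiest one to break. It expected that bond to be clearly stretched at the transition state, and it expected C1-C3 to be stretched beyond a normal single bond. C1-O9 should still be long at that point.

The position of the transition state came last. The forecaster reasoned that the step should release energy, since a triple bond and a carbon-oxygen bond would replace a carbon-carbon bond and a weak oxygen-nitrogen bond. It argued that this release would pull the transition state toward the reactant side. It also argued that the heavy reorganization of three bonds would work against that pull. The forecaster concluded that the transition state would be central.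

Now to the calculation, and to the height of the barrier. The level is ωB97M-V/def2-TZVP//B3LYP-D3(BJ)/def2-SVP in the gas phase and the energies are given in electronic energy, unless something else is named; a barrier is counted from the minimum at the reactant end of the path. For this fragmentation the calculation gives a 99.5 kcal/mol barrier in electronic energy above the minimum at the reactant end of the path at ωB97M-V/def2-TZVP//B3LYP-D3(BJ)/def2-SVP in the gas phase. The blind forecast of 55.0 kcal/mol for the barrier in electronic energy above the minimum at the reactant end of the path at ωB97M-V/def2-TZVP//B3LYP-D3(BJ)/def2-SVP in the gas phase came out 44.5 kcal/mol too low. The step as a whole comes with a reaction energy of -15.0 kcal/mol in electronic energy between the minima at the two ends of the path at ωB97M-V/def2-TZVP//B3LYP-D3(BJ)/def2-SVP in the gas phase.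

Next comes the geometry of the saddle point. The optimised structures have C1-C3 measuring 1.52 Å at the reactant end of the path and C1-C3 measuring 2.55 Å at the transition state. The forecast of 2.12 Å for C1-C3 came out 0.43 Å too short. The oxygen-nitrogen bond shows O9-N7 measuring 1.41 Å at the reactant end of the path and O9-N7 measuring 1.45 Å at the transition state. The forecast of 1.82 Å for O9-N7 came out 0.37 Å too long. The carbon-oxygen bond has C1-O9 measuring 2.01 Å, against C1-O9 measuring 1.41 Å at the product end of the path.

Lengths alone leave open how far each bond has changed, and bond orders answer that. Charges are IAO charges and bond orders are Wiberg bond orders in the IAO basis, at B3LYP-D3(BJ)/def2-SVP. The bond order of C1-C3 at the transition state, 0.31, is smaller than that of O9-N7, 0.90. The other two bonds show C1-O9 with a bond order of 0.37 at the transition state and C3-N7 with a bond order of 1.75. C1-C3 has covered 68% of the way to its product bond order, while C1-O9 has covered 37% of the way to its product bond order. In the calculation, O9-N7 has covered 10% of the way to its product bond order. On average the three forming and breaking bonds stand at 38% of their change in bond order, with a synchronicity of 0.62 at the transition state. Along the path C1-C3 changes before C1-O9, and along the path O9-N7 lags behind C1-C3. The path runs in one stage.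

Where on that path does the saddle point lie? The blind forecast that the transition state would be central does not hold: the saddle point is early.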